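`[CH3:6][CH3:4].CC(N)(N)[N:3]=[O:5]`

Bond bookkeeping to start. N3-H6 forms and O5-H4 forms. C6-H6 breaks and C4-H4 breaks. That makes two new bonds to hydrogen on the nitroso partner and two bonds to hydrogen given up by the hydrocarbon. C4-C6 rises to a double bond, and N3-O5 drops to a single bond.

The partners are `CC` and `CC(N)(N)N=O`, with labels `[CH3:6][CH3:4]` and `CC(N)(N)[N:3]=[O:5]`. The hydrogens H6 and H4 sit on neighbouring carbons, and N3 and O5 are neighbours as well, so each hydrogen has its own acceptor atom. The products are `[CH2:6]=[CH2:4]` and `CC(N)(N)[NH:3][OH:5]`. At the saddle point the reacting atoms N3, H6, C6, C4, H4 and O5 form a ring of six atoms. The geometries, meaning the saddle point and the minima on both sides, were optimised at B3LYP-D3(BJ)/def2-SVP; every other level in these notes is a single point on those structures.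

Questions to keep open while reading on. How high is the barrier at the geometry's own level? What do the other two levels give for this same step? What is the reaction energy at each of them? By how much does each other level differ from the geometry's own?

Convention for my own later use: unless something else is named, an energy here is an electronic energy at B3LYP-D3(BJ)/def2-SVP in the gas phase, and a barrier is counted from the separated molecules.

Barriers, all three side by side: with the saddle point and the minima on both sides kept as optimised at B3LYP-D3(BJ)/def2-SVP, the barrier in electronic energy above the separated molecules in the gas phase comes to 28.8 kcal/mol at B3LYP-D3(BJ)/def2-SVP, 34.8 kcal/mol at B3LYP/def2-SVP and 37.3 kcal/mol at M06-2X/def2-TZVP.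

Reaction energies next, in the same sequence of levels. For the geometry's own level the calculation gives a reaction energy in electronic energy between the separate, relaxed molecules of the two sides at B3LYP-D3(BJ)/def2-SVP in the gas phase that comes to 3.3 kcal/mol. The single point that keeps the basis set has a reaction energy in electronic energy between the separate, relaxed molecules of the two sides at B3LYP/def2-SVP//B3LYP-D3(BJ)/def2-SVP in the gas phase that comes to 4.1 kcal/mol. The remaining single point yields a reaction energy in electronic energy between the separate, relaxed molecules of the two sides at M06-2X/def2-TZVP//B3LYP-D3(BJ)/def2-SVP in the gas phase that comes to -1.0 kcal/mol.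

Now the shifts in the barrier. Set against B3LYP-D3(BJ)/def2-SVP, B3LYP/def2-SVP//B3LYP-D3(BJ)/def2-SVP raises the barrier, counted from the separated molecules, by 6.0 kcal/mol, both in electronic energy in the gas phase. Set against B3LYP-D3(BJ)/def2-SVP, M06-2X/def2-TZVP//B3LYP-D3(BJ)/def2-SVP raises the barrier, counted from the separated molecules, by 8.5 kcal/mol, both in electronic energy in the gas phase.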